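The bonds to be made and broken can be read off the drawn step `N#C[C:2](=[CH2:3])[CH-:9][N+:8]#[C:4]c1ccco1>>N#C[C:2]1=[CH:9][N:8]=[C:4](c2ccco2)[CH2:3]1`: C4-C3 is the one new bond, and no bond breaks. It joins the methylene end C3 to C4, the carbon that bears the furan ring. The other changes are changes of bond order in the drawing. C2-C3 drops to a single bond, and C9-C2 rises to a double bond. The triple bond C4-N8 becomes a double bond. The cyano group stays on C2 throughout.

The step drawn here, read from left to right, is a 1,5-electrocyclisation of a C-vinyl nitrile ylide.

What does the drawing give at the end? The reactant is an open chain with a positive formal charge on N8 and a negative one on C9. The product has no formal charges and holds a five-membered ring of C2, C3, C4, N8 and C9.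

The saddle point and the minima on both sides were optimised at B3LYP-D3(BJ)/def2-SVP, and each other level is a single point on those structures. How high is the barrier on each level, and what reaction energy does each level assign?

Here the level is B3LYP-D3(BJ)/def2-SVP in the gas phase, energies are told in electronic energy and a barrier is measured from the reactant at its lowest located minimum, save where something else is named.

The barrier comes first. The ring closure has an 11.3 kcal/mol barrier above the reactant at its lowest located minimum, in electronic energy at B3LYP-D3(BJ)/def2-SVP in the gas phase. The first single point gives an 11.5 kcal/mol barrier above the reactant at its lowest located minimum, in electronic energy at B3LYP/6-31G(d)//B3LYP-D3(BJ)/def2-SVP in the gas phase. The next single point gives a 9.2 kcal/mol barrier above the reactant at its lowest located minimum, in electronic energy at ωB97M-V/def2-TZVP//B3LYP-D3(BJ)/def2-SVP in the gas phase.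

What about the full path from the open chain to the ring? The step comes with a reaction energy that comes to -45.1 kcal/mol between the reactant and the product, each at its lowest located minimum, in electronic energy at B3LYP-D3(BJ)/def2-SVP in the gas phase. The first single point assigns a reaction energy that comes to -46.0 kcal/mol between the reactant and the product, each at its lowest located minimum, in electronic energy at B3LYP/6-31G(d)//B3LYP-D3(BJ)/def2-SVP in the gas phase. The next single point assigns a reaction energy that comes to -51.8 kcal/mol between the reactant and the product, each at its lowest located minimum, in electronic energy at ωB97M-V/def2-TZVP//B3LYP-D3(BJ)/def2-SVP in the gas phase.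

How far does each single-point barrier stand from the barrier on the optimised structures' own level? Taking the same order once more, with B3LYP-D3(BJ)/def2-SVP as the reference, B3LYP/6-31G(d)//B3LYP-D3(BJ)/def2-SVP moves the barrier, counted from the reactant at its lowest located minimum, by no more than 0.2 kcal/mol, in electronic energy in the gas phase: the two values count as about the same. For the remaining level, with B3LYP-D3(BJ)/def2-SVP as the reference, ωB97M-V/def2-TZVP//B3LYP-D3(BJ)/def2-SVP gives a barrier, counted from the reactant at its lowest located minimum, that is 2.1 kcal/mol lower, in electronic energy in the gas phase.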